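The forecaster thought first of the nitro group and of the alkene at the far end of the chain. I write the step down: `O=[N+]([O-])/[C:8](=[CH:3]\CCC[CH:6]=[CH2:9])[CH:2]=[CH2:7]>>O=[N+]([O-])[C:8]1=[CH:2][CH2:7][CH2:9][C@@H:6]2CCC[C@@H:3]21`.

The step drawn here, read from left to right, is an intramolecular Diels-Alder reaction.

I read the atoms in order. C7 is joined to C2, C2 to C8, and C8 to C3. The nitro group stands on C8. Three methylene carbons link C3 to C6, and C6 carries the terminal C9. Two bonds form, C3-C6 and C7-C9. As drawn, C8-C2 rises to a double bond, while C3-C8, C2-C7 and C6-C9 each drop to a single bond. The product as drawn holds a six-membered ring fused to a five-membered ring.

Now the forecast, step by step. The forecaster reasoned that the nitro group would make the conjugated unit poor in electrons. It expected the terminal alkene to be an unactivated partner. The forecaster judged that this pairing would be weak. It concluded that the barrier should resemble that of an unactivated cyclization. It expected the nitro group to give some help and the short tether to help as well. It thought the cis closure would cost something in the forming ring.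

Then the two bonds. The forecaster reasoned that the tether would force C3 and C6 close. It argued that conjugation to the nitro group would make C3 electrophilic, so C3-C6 should be the more advanced bond. It expected C7-C9 to lag and to be noticeably longer.

Last, the position on the path. The forecaster pictured both bonds as still long and the pi systems as only partly disrupted. It also pictured the geometry as clearly beyond the reactant. It concluded that the position would be central.

I turn to the calculation. How high is the climb? I fix the convention: unless something else is named, barriers are counted from the reactant at its lowest located minimum and given in enthalpy, in the gas phase, at ωB97M-V/def2-TZVP//B3LYP-D3(BJ)/def2-SVP.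

With the saddle point and the minima on both sides kept as optimised at B3LYP-D3(BJ)/def2-SVP, the barrier in enthalpy above the reactant at its lowest located minimum in the gas phase comes to 17.5 kcal/mol at B3LYP-D3(BJ)/def2-SVP, 20.3 kcal/mol at B3LYP-D3(BJ)/def2-TZVP, 20.9 kcal/mol at M06-2X/6-311+G(d,p), 24.0 kcal/mol at ωB97X-D/def2-TZVP and 22.8 kcal/mol at ωB97M-V/def2-TZVP. The blind forecast of 27.0 kcal/mol for the barrier in enthalpy above the reactant at its lowest located minimum at ωB97M-V/def2-TZVP//B3LYP-D3(BJ)/def2-SVP in the gas phase turned out 4.2 kcal/mol too high.

The step as a whole has a reaction energy of -42.1 kcal/mol at ωB97M-V/def2-TZVP//B3LYP-D3(BJ)/def2-SVP in the gas phase, in enthalpy, between the reactant and the product, each at its lowest located minimum.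

Next, a change of medium. Going from the gas phase to the SMD (solvation model based on density) continuum model of acetonitrile at B3LYP-D3(BJ)/def2-SVP, in electronic energy, moves the barrier, counted from the reactant at its lowest located minimum, by 0.4 kcal/mol: the two values count as about the same.

Now the geometry. The saddle point I take up is the cis one, with a single imaginary frequency of 474i cm-1. Of the stretching of the two forming bonds in the imaginary mode, C3-C6 makes up 44%, and of the stretching of the two forming bonds in the imaginary mode, C7-C9 makes up 56%.

I look at one forming bond, which comes out with a C3-C6 distance of 2.24 Å at the transition state. The forecast of 2.15 Å for C3-C6 turned out 0.09 Å too short, which counts as a hit.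

I look at the other, with a C7-C9 distance of 2.27 Å. The forecast of 2.45 Å for C7-C9 turned out 0.18 Å too long.

At the far end of the path I find a C3-C6 distance of 1.56 Å at the product end of the path and a C7-C9 distance of 1.55 Å.

How far have the bonds come? I fix the yardstick: the bond orders are of Wiberg's kind, in the IAO basis and the charges are IAO charges, at B3LYP-D3(BJ)/def2-SVP.

The saddle point carries a C3-C6 bond order of 0.33 at the transition state and a C7-C9 bond order of 0.35. In the old framework I read a C8-C2 bond order of 1.32, a C3-C8 bond order of 1.43 and a C2-C7 bond order of 1.54. The alkene end carries a C6-C9 bond order of 1.53.

C3-C6 has covered 35% of the way to its product bond order, and C7-C9 has covered 35% of the way to its product bond order. C7-C9 and C3-C6 are about equally far along at the transition state, with a synchronicity of 0.99 at the transition state.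

I follow the whole path. The path runs in one stage, and along the path C7-C9 and C3-C6 change together.

On average the two forming bonds stand at 35% of their change in bond order at the transition state. As to the position on the path, the blind forecast that the transition state would be central does not hold: the transition state is early.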